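`C[C:7]#[N+:8][C-:2](C)[C:4](C)=[O:3]`

Let me start with what stays put. Both reactants share one chain: a methyl group on C7, C7 triple-bonded to N8, N8 joined to C2, and C2 joined to the acetyl carbon C4, with O3 as its carbonyl oxygen. N8 carries the formal positive charge and C2 the formal negative one. Both reactions do the same thing to this chain, here drawn for the methyl member: `C[C:7]#[N+:8][C-:2](C)[C:4](C)=[O:3]>>C[c:7]1[n:8][c:2](C)[c:4](C)[o:3]1`. Each product is a five-membered ring with one nitrogen and one oxygen in it.

I read off the bonds. One bond forms, and that is C7-O3. C2-C4 gains double-bond character. C4-O3 drops to a single bond. C7-N8 is drawn triple on the left and double on the right.

Now the one change. The group on C2 is methyl in one reaction and isopropyl in the other. I place it with care. C2 is an end of C2-C4, a bond that changes order. N8 and C4 stand between C2 and the two ends of C7-O3.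

That gives me my questions, and I take them in this order. What does the swap do to the barrier? What does the new bond look like at each transition state? Where does each step end?

The barrier comes first, and I fix the terms for it: barriers are counted from the reactant at its lowest located minimum; unless something else is named they are given in electronic energy, in the gas phase, at ωB97M-V/def2-TZVP//B3LYP-D3(BJ)/def2-SVP. Now the swap itself: going from the methyl member to the isopropyl member raises the barrier in electronic energy above the reactant at its lowest located minimum at ωB97M-V/def2-TZVP//B3LYP-D3(BJ)/def2-SVP in the gas phase by 1.7 kcal/mol, from 1.4 kcal/mol to 3.1 kcal/mol.

On to the transition states, and I fix the terms here too: the charges are IAO charges and the bond orders are of Wiberg's kind, in the IAO basis, at B3LYP-D3(BJ)/def2-SVP. Where on the path does each one sit? The transition state is early in both members. The group stands close to the new bond, so I ask about C7-O3 next. How far has it come, and what charge sits on each of its ends? Setting the members side by side, the two members are about the same in the share of its change in bond order that C7-O3 has made, the charge on C7 and the charge on O3, all at the transition state.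

I move on to the far end of the path, the ring products. The reaction energy in electronic energy between the separate, relaxed molecules of the two sides at ωB97M-V/def2-TZVP//B3LYP-D3(BJ)/def2-SVP in the gas phase for the methyl member, -52.3 kcal/mol, is lower than that for the isopropyl member, -50.8 kcal/mol.

Last, I set beside all this the two barriers from the method that produced the geometries. The barrier in electronic energy above the reactant at its lowest located minimum at B3LYP-D3(BJ)/def2-SVP in the gas phase for the methyl member, 2.1 kcal/mol, is lower than that for the isopropyl member, 4.5 kcal/mol.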